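The forecaster's first thought on seeing `N[C:7]1([N:1]=[C:8]=O)C(=O)C[NH:6]1` was that N6 should be able to reach C8. Look at the drawing with me. N6 is a ring nitrogen in a four-membered ring, bonded to C7. C7 also carries an amino group and, through N1, the isocyanate group whose carbon is C8. In the product `N[C:7]1=[N:1][C:8](=O)[NH:6]CC1=O` the ring has six members. What has to happen? N6-C8 forms, N6-C7 breaks, and the nitrogen has moved from one carbon to the other.

The forecaster reasoned that C8 would attract the amine nitrogen and that N6 could swing over while letting go of C7. It reasoned that the amino group on C7 should feed electron density into that carbon as the old bond opens, and that the neighbouring carbonyl group would take some of that help away. The forecaster thought the step should run towards a much more stable product, which would pull the saddle point towards the reactant side. It argued that the tight four-atom arrangement and the need to part-break a carbon-nitrogen bond would push it back again, so that the transition state should sit midway. The forecaster expected the breaking bond to be stretched moderately and the forming bond to be still somewhat long, with the two distances balanced. For the barrier, the forecaster reasoned that leaving a carbon should cost more than a plain amine addition to an isocyanate, but that the opening of the small ring and the amino group's donation would bring the cost back down.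

Now to the calculation. The reacting atoms N6, C7, N1 and C8 form a ring of four atoms at the saddle point. How long is the new contact there? The optimised structure has N6-C8 at 1.74 Å at the transition state, on its way to N6-C8 at 1.38 Å at the product end of the path. On this distance, the blind forecast of 1.95 Å for N6-C8 at the transition state is 0.21 Å longer than the calculated value. And the old bond? It starts with N6-C7 at 1.48 Å at the reactant end of the path, and the saddle point shows N6-C7 at 1.71 Å at the transition state. The forecast of 1.85 Å for N6-C7 is 0.14 Å longer than the calculated value and counts as a hit.

How far have the two bonds come in bond order? A word on definitions: bond orders are Wiberg bond orders in the IAO basis and charges are IAO charges, at B3LYP-D3(BJ)/def2-SVP. By that count, N6-C8 has made 49% of its change in bond order at the transition state, and N6-C7 has made 34% of its change in bond order. You can put these into one figure: the two forming and breaking bonds have made 42% of their change in bond order on average. As for where the saddle point lies on the path, the blind forecast that the transition state would be central holds: the saddle point is central.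

That leaves the height of the climb. You need the convention once: what follows is electronic energy at M06-2X/def2-TZVP on geometries from B3LYP-D3(BJ)/def2-SVP in the gas phase wherever nothing else is named, with each barrier counted from the minimum at the reactant end of the path. The calculation gives a barrier in electronic energy above the minimum at the reactant end of the path at M06-2X/def2-TZVP//B3LYP-D3(BJ)/def2-SVP in the gas phase that comes to 22.2 kcal/mol. Set against this number, the blind forecast of 24.0 kcal/mol for the barrier in electronic energy above the minimum at the reactant end of the path at M06-2X/def2-TZVP//B3LYP-D3(BJ)/def2-SVP in the gas phase lies 1.8 kcal/mol over the calculated value and counts as a hit.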